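`CC[C:4](C)=[C:1]=O.CCC(C)=[C:5]=[O:3]`

Two bonds have to be made, C4-C5 and C1-O3, and in the same step the drawn double bonds C4-C1 and C5-O3 each drop to a single bond. The whole change is `CC[C:4](C)=[C:1]=O.CCC(C)=[C:5]=[O:3]>>CC/C(C)=[C:5]1/[C@:4](C)(CC)[C:1](=O)[O:3]1`. Both reactants are the same compound, ethyl methyl ketene, `CCC(C)=C=O`, and the labels tell the two molecules apart. One molecule, `CC[C:4](C)=[C:1]=O`, supplies C4 and C1. C4 is its terminal carbon and carries a methyl and an ethyl group; C1 is its central carbon, doubly bonded to C4 and to an oxygen that bears no label. The other molecule, `CCC(C)=[C:5]=[O:3]`, supplies C5 and O3. C5 is its central carbon and O3 its oxygen, while its terminal carbon bears no label and carries a methyl and an ethyl group of its own. One ketene thus reacts across its carbon-carbon double bond, the other across its carbon-oxygen double bond.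

The product is `CC/C(C)=C1\OC(=O)[C@@]1(C)CC`, with labels `CC/C(C)=[C:5]1/[C@:4](C)(CC)[C:1](=O)[O:3]1`. It holds a four-membered ring of three carbons and one oxygen. The ring runs through C5, C4, C1 and O3, in that order, and O3 closes it back to C5. C4 is now a quaternary ring carbon that still bears its methyl and ethyl groups. C1 keeps its unlabelled oxygen as a carbonyl oxygen outside the ring, and O3 is the ring oxygen between C1 and C5. C5 keeps its double bond to the unlabelled carbon, which now lies outside the ring and holds the other methyl and ethyl groups. As drawn, C4 is a stereocentre and this outer double bond has a defined geometry.

For this reaction's class there is a card, counted over 37 reactions that we computed ourselves; as drawn, each is a [2+2] cycloaddition of two ketenes to a 4-alkylidene beta-lactone (the diketene type), and each has a path that joins its two ends; all of them pair two disubstituted ketenes. At ωB97M-V/def2-TZVP//B3LYP-D3(BJ)/def2-SVP in the gas phase, all energies are electronic; a barrier counts from the separated molecules. On the card the middle eight tenths of the barriers run from 12.7 kcal/mol to 23.3 kcal/mol, around a median of 16.9 kcal/mol. With each member left out in turn, the median of the others misses its barrier by 3.6 kcal/mol on the mean and comes within two kcal/mol for 38% of them. For this reaction the estimate, the median of the other members, is 16.8 kcal/mol. Calculated, the barrier is 23.4 kcal/mol. That lies at the upper edge of the span of the card's middle eight tenths. The estimate missed by 6.6 kcal/mol, too low; that is larger than the card's mean error of 3.6 kcal/mol. At the saddle point, for C4-C5 eight of ten of the card's reactions have 1.76 Å to 2.11 Å, the card estimates 1.99 Å, and the calculation gives 1.76 Å; for C1-O3 eight of ten of the card's reactions have 2.18 Å to 2.48 Å, the card estimates 2.35 Å, and the calculation gives 2.48 Å. The saddle point is early, judged by how far the bond changes have come.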